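`CO[B:6](OC)[CH2:2][C:3]#[CH:1].C[CH:4]=[O:5]`

Start with the bonds to make, C1-C4 and B6-O5, and the bond to break, C2-B6, in `CO[B:6](OC)[CH2:2][C:3]#[CH:1].C[CH:4]=[O:5]>>CO[B:6](OC)[O:5][C@@H:4](C)[CH:1]=[C:3]=[CH2:2]`. The step drawn here, read from left to right, is a propargylboration of an aldehyde, in which the far end of the triple bond takes the carbonyl carbon over a ring of six. What do you have on the left? One molecule is a boron compound: B6 carries two methoxy groups and a methylene carbon, C2, and C2 is joined to C3, the inner carbon of a carbon-carbon triple bond whose outer carbon, C1, bears one hydrogen. The other molecule is acetaldehyde, with C4 as its carbonyl carbon, bearing a hydrogen and a methyl group, and O5 as its oxygen. And on the right? You find one molecule. B6 carries three oxygens there: the two of the methoxy groups and O5. O5-C4 drops to a single bond. C4 bears four different substituents, namely O5, its hydrogen, its methyl group and C1, and it is drawn with one defined configuration. What has become of the three-carbon chain? C3-C2 rises to a double bond, and C1-C3, triple on the left, is double on the right. You are looking at an allene, with C2 as its methylene end and C1 bearing a hydrogen and C4. Only the level of the energy changes: the geometries are those of B3LYP-D3(BJ)/def2-SVP; each reaction energy is taken between the separate, relaxed molecules of the two sides; the energies are electronic, in the gas phase. The reaction energy of this step is -42.9 kcal/mol at B3LYP/def2-SVP, -47.6 kcal/mol at B3LYP-D3(BJ)/def2-SVP, a shift of -4.7 kcal/mol. For this class (34 counted steps), the shift has its median at -5.1 kcal/mol; -6.5 kcal/mol to -4.4 kcal/mol holds eight of ten; this step is among those counted and lies inside that span. As to a further step of the class, its reaction energy at B3LYP/def2-SVP less 5.1 kcal/mol stands for the one at B3LYP-D3(BJ)/def2-SVP; the margin is 1.4 kcal/mol, as far as that span reaches from the median; the margin is on the shift between the two levels alone, not on how accurate either level is. On this step: -42.9 kcal/mol less 5.1 kcal/mol gives -48.0 kcal/mol; the value computed at B3LYP-D3(BJ)/def2-SVP is -47.6 kcal/mol; 0.4 kcal/mol apart, inside the margin.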